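The structure to be examined is `c1c(ccc(c1)Cl)[C@H](CC(C)C)[C:3](=[O:1])[NH:4][c:2]1scc[n:5]1`. Begin at the branched end, where a pair of methyl groups sits on a methine carbon. A methylene carbon links this isobutyl chain to the stereocentre. That stereocentre carries one hydrogen, a para-chlorophenyl ring and the carbonyl carbon C3, which holds O1. From C3 the walk crosses to N4, the amide nitrogen, which bears H4 and the thiazole ring. The ring joins N4 through C2, a carbon that sits between the ring sulfur and the ring nitrogen N5.

What happens here is a turn around the bond from carbon to nitrogen in an N-aryl amide. The moving part is therefore the bond C3-N4: O1 and the stereocentre stand on its carbon end, while C2 and H4 stand on its nitrogen end. The isobutyl chain and the para-chlorophenyl ring ride along on the stereocentre. Both geometries and energies were computed with a neural network potential, OrbMol v2.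

The drawing gives the connections and leaves the shape open. Which group faces O1 at each stage of the turn, and how do the groups on N4 pass the carbonyl? Does the bond C3-N4 stretch on the way? Does N4 stay flat, and does the carbonyl bond respond? Does the thiazole ring hold still? What does the crossing cost, and how does the final form compare with the first?

At the start C2 stands on the side of O1, and at the end H4 does. At the start the torsion angle O1-C3-N4-H4 is about 180°, at the transition state 52°, at the end about 10°. The torsion angle O1-C3-N4-C2 is about 0° at the start, -72° in the transition structure and about 175° at the end. At the transition state C2 and H4 straddle the carbonyl plane and lean toward O1. At the start C3-N4 is 1.37 Å, at the transition state 1.45 Å, at the end 1.38 Å. At the start the angle sum at N4 is 360°, at the saddle point about 335°, at the end 358°. C3-O1 measures 1.20 Å in the transition structure, against 1.22 Å at the start and 1.21 Å at the end. The thiazole ring takes part as well. A turn about N4-C2 comes with the motion: the tilt about N4-C2, counted from flat, goes from about 0° at the start to about 35° in the transition structure and to about 60° at the end.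

The potential aims to copy ωB97M-V with def2-TZVPD. The energies complete the answer. The scale is gas-phase electronic energy, from the starting minimum, unless noted. The path crosses a saddle point 17.8 kcal/mol above the start in electronic energy. The same crossing presents a barrier of 17.8 kcal/mol in free energy at 298 K, low modes after Grimme. The path began from one initial conformer. The end lies 5.4 kcal/mol above the start in electronic energy. The free energy of the step at 298 K comes to 5.1 kcal/mol. The profile is completed by a return barrier of 12.4 kcal/mol in electronic energy. Only one of the two paths over the top was computed.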